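Bonds to make and break, by label, in this step: `CC(=O)[C@@H:6]1[CH:7]=[CH:3][O:5]1>>CC(=O)/[CH:6]=[CH:7]/[CH:3]=[O:5]`.

The step drawn here, read from left to right, is a four-electron ring opening of a 2H-oxete.

O5-C6 is the one bond that breaks, and the drawing has none that forms. The reactant is a four-membered ring of O5, C3, C7 and C6, with its one double bond between C3 and C7. C6 is a stereocentre as drawn and carries one hydrogen and an acetyl group, while C3 and C7 carry one hydrogen each. C3-C7 drops to a single bond. O5-C3 rises to a double bond, and C7-C6 rises to a double bond as well. The product is an open chain with no stereocentre: C3 is an aldehyde carbon, and the acetyl group and C3 stand trans across C6-C7.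

The level is B3LYP-D3(BJ)/def2-SVP throughout, and the kind of energy is electronic; each barrier stands above the reactant at its lowest located minimum; no structure was relaxed in a solvent model: each such model acts on the gas-phase geometries as they are. The barrier of this step is 25.8 kcal/mol in the gas phase, 25.0 kcal/mol in a conductor-like polarizable continuum model of acetonitrile: the change of medium shifts the barrier by -0.8 kcal/mol. Looking at all 318 counted steps of this class, eight of ten shifts lie from -2.4 kcal/mol to -0.8 kcal/mol, around a median of -1.7 kcal/mol; this step is one of the counted; it lies at the upper edge of that span. With a further step of the class in view, the class's rule gives that step's barrier in the conductor-like model of acetonitrile as the one in the gas phase less 1.7 kcal/mol; the margin on that is 0.9 kcal/mol (so far does the span reach from its median); the margin takes up the spread of the shift: how near a continuum model comes to a real solvent is another matter; the margin of this class is larger than half of its median shift (0.9 kcal/mol against 1.7 kcal/mol): in eight of ten counted steps the barrier shifts the same way, by -2.4 kcal/mol at one end and -0.8 kcal/mol at the other. For the step at hand, 25.8 kcal/mol less 1.7 kcal/mol gives 24.1 kcal/mol; in the conductor-like model of acetonitrile the calculation finds 25.0 kcal/mol, so that 0.9 kcal/mol lies between the two, inside the margin; without the 1.7 kcal/mol of the rule the gap is 0.8 kcal/mol, the smaller of the two: here the 1.7 kcal/mol takes the estimate further off.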